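A thiophene fused to a pyridine makes the core of `c12sc([c:6]([NH:1][C:3]([CH2:4]CCCC)=[O:2])c1c(C)c(Cl)c(OC)n2)C(NC1CC1)=[O:5]`, molecule A. The pyridine carries methoxy, chlorine and methyl groups, the thiophene holds a cyclopropane through an amide, and the next thiophene carbon bears a second amide that ends in a straight alkyl chain. A benzimidazole joined to a phenyl ring makes the core of `c1(ccccc1Cl)C(=O)Nc1ccc(cc1)-c1[nH]c2cc[c:10]([NH:13][C:12](=[O:11])[C:9]3(CC3)C)cc2n1`, molecule B. That phenyl ring leads through an amide to a chlorobenzene, and the benzene half of the benzimidazole holds another amide that ends in a methylcyclopropane.

Hold the drawings side by side. At the moving part they look alike: a carbonyl carbon, a nitrogen with its hydrogen, and an aromatic ring on that nitrogen. The step, each time, is a rotation around the bond from carbon to nitrogen in an N-aryl amide. The neighbours differ. In molecule A, C3 carries the chain through C4, and C6 sits in the thiophene beside the carbon bearing the cyclopropane amide. In molecule B, C12 carries C9, a cyclopropane carbon with a methyl group, and C10 sits in a benzene ring with ring hydrogens on either side. A neural network potential named OrbMol v2 gave energies and structures.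

Begin with molecule A. At the outset C6 of molecule A stands on the side of O2, and at the finish H1 does. At the top C3-N1 of molecule A comes to 1.47 Å; it is 1.39 Å at the outset and 1.38 Å at the finish. H1 sits on the amide nitrogen, and O5 is the carbonyl oxygen of the cyclopropane amide on the neighbouring thiophene carbon. At the top H1···O5 of molecule A comes to 4.0 Å; it is 2.0 Å at the outset and 3.6 Å at the finish. A turn about C4-C3 of molecule A comes with the motion. A turn about N1-C6 of molecule A comes with the motion. Values are gas-phase electronic energy, measured from the starting form. The passage over the top costs a 21.3 kcal/mol barrier for molecule A. One starting conformer of each molecule was followed. Counted from the start, the final form of molecule A is 6.8 kcal/mol higher.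

Now turn to molecule B, with the methylcyclopropane in place of the chain and the benzene ring in place of the thiophene. C10 and H13 of molecule B trade places: C10 is on the side of O11 at the outset, H13 at the finish. C12-N13 of molecule B moves from 1.36 Å through 1.45 Å at the top to 1.37 Å. The group joined through C9-C12 of molecule B turns as well. The group joined through N13-C10 of molecule B turns as well. The passage here takes a climb of 15.9 kcal/mol to the saddle point for molecule B. The step of molecule B ends 3.7 kcal/mol above its start.

Now lay the profiles together. Molecule B passes over a barrier 5.4 kcal/mol lower than that of molecule A. Read that gap with the whole structures in mind, from the chlorobenzene to the pyridine. These molecules differ in more than the groups next to the axis. The route matters as well. A single way over the top was located in each molecule, and more may exist. A last word on the source of the figures. OrbMol v2 mimics ωB97M-V/def2-TZVPD.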